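Look at the step as drawn: `C1CC2(CCN1CCCC(c1ccc(cc1)F)=O)C(=O)NC[N:2]2CC.C[CH2:6][Br:4]>>C[CH2:6][N+:2]1(CC)CNC(=O)C21CCN(CC2)CCCC(c1ccc(cc1)F)=O.[Br-:4]`. What sits on the reacting atoms? In the substrate, N2 carries an ethyl group, a ring methylene and the spiro carbon, and that spiro carbon also bears the ring carbonyl. The substrate has a second tertiary nitrogen in its other ring, carrying the chain with the fluorophenyl ketone, and the step as drawn leaves that nitrogen untouched. In the bromoethane, C6 carries a methyl group, two hydrogens and Br4. In the product, N2 has two ethyl groups and a formal positive charge, and Br4 stands alone as bromide. N2-C6 forms. C6-Br4 breaks. In kind, the step is a substitution of halide by a tertiary amine.

What is the barrier, then? Does one number answer that, and if several do, what separates them? You need a convention before you can say. For this case, gas-phase electronic energy is meant, measured from the separate molecules, except where stated. The origin of both geometries and energies is the neural network potential OrbMol v2.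

What do you get in the plain convention? This step carries a 27.8 kcal/mol barrier, in electronic energy, above the separate molecules. The path was traced from a single starting conformer.

Now change the kind of energy and move on to free energy. What does the treatment of low modes after Grimme do? It counts each vibration as something between an oscillator and a free rotor, the softer the vibration the closer to the rotor. How far does this shift your number? On the scale of free energy (low modes treated after Grimme, at 298 K and 1 atm), the barrier from the separate molecules is 14.8 kcal/mol above its value in electronic energy. The step then carries a 42.6 kcal/mol barrier, in free energy, above the separate molecules.

Next question: with two partners, where do you put the zero? The electronic barrier is 2.3 kcal/mol higher from the complex of both partners than from the separate molecules. The saddle point then stands at a 30.1 kcal/mol barrier, in electronic energy, above the partners' complex. And taken in free energy? The same saddle point carries a 32.7 kcal/mol barrier, in free energy, above the complex of both partners. The potential approximates ωB97M-V in def2-TZVPD.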